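`OC[C:5](/[CH:3]=[CH:6]\[CH:8]=[CH2:2])=[CH2:7]>>OC[C:5]1=[CH:3][CH:6]=[CH:8][CH2:2][CH2:7]1`

`Oc1ccc([C:5](/[CH:3]=[CH:6]\[CH:8]=[CH2:2])=[CH2:7])cc1>>Oc1ccc([C:5]2=[CH:3][CH:6]=[CH:8][CH2:2][CH2:7]2)cc1`

Read from left to right, both reactions drawn here are of one class: each is a 6 pi electrocyclic ring closure.

The single change between the two structures is the group on C5: a hydroxymethyl group in the hydroxymethyl member, a 4-hydroxyphenyl group in the 4-hydroxyphenyl member. In the hydroxymethyl member, a methylene carbon bearing a hydroxyl group is attached to C5; in the 4-hydroxyphenyl member, a benzene ring is joined to C5 through one ring carbon, and the hydroxyl group stands on the ring carbon opposite. Each reactant is an open-chain conjugated triene whose six chain carbons run C7, C5, C3, C6, C8, C2, with double bonds at C5-C7, C6-C3 and C2-C8. The central C6-C3 double bond is drawn with C5 and C8 on the same side. In both reactions, C2-C7 forms between the two methylene ends of the chain, and no bond breaks outright. C5-C7, C6-C3 and C2-C8 each drop to a single bond. C3-C5 rises to a double bond, and so does C8-C6. The changed group thus sits on an atom of the reacting chain, directly next to C7, one end of the new bond. Each product is a cyclohexadiene, a six-membered carbon ring that bears the group on C5.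

The kind of energy and the level stay the same throughout: electronic energy, at B3LYP-D3(BJ)/def2-SVP; one set of geometries, from the gas phase, serves both media; the zero of both barriers is the reactant at its lowest located minimum; gaps of 1.0 kcal/mol or less are left uncalled.

The hydroxymethyl member comes to a barrier of 26.0 kcal/mol in the gas phase, the 4-hydroxyphenyl member to one of 23.9 kcal/mol: the 4-hydroxyphenyl member has the lower barrier, by 2.1 kcal/mol.

In a conductor-like polarizable continuum model of acetonitrile the barrier is 25.8 kcal/mol for the hydroxymethyl member and 23.6 kcal/mol for the 4-hydroxyphenyl member: the 4-hydroxyphenyl member has the lower barrier, by 2.2 kcal/mol.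

Between the gas phase and the conductor-like model of acetonitrile the two barriers move by -0.2 kcal/mol (the hydroxymethyl member) and -0.3 kcal/mol (the 4-hydroxyphenyl member); the gap, the 4-hydroxyphenyl member's barrier less the hydroxymethyl member's, goes from -2.1 kcal/mol to -2.2 kcal/mol: a move of 0.1 kcal/mol.

Taking the counted pairs of the class together, 108 pairs of 88 reactions, the sizes of the moves have these medians: 0.2 kcal/mol for a barrier, 0.2 kcal/mol for a gap; for eight of ten gaps the move is 0.5 kcal/mol or less; where the gap is called in the gas phase, in 74 pairs, the order holds in the conductor-like model of acetonitrile in 67, turns in none and is too close to call in 7; this pair is one of those counted.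

When a further pair of the class is taken up, carry the gap over from the gas phase to the conductor-like model of acetonitrile unchanged and allow 0.5 kcal/mol, which covers eight cases of ten; a single barrier moves no further here than a gap: 0.2 kcal/mol in the median against 0.2 kcal/mol; the 0.5 kcal/mol comes from the spread of the gaps' moves and says nothing of the error of the continuum model.

For this pair the gap's move is 0.1 kcal/mol: within the 0.5 kcal/mol that covers eight cases of ten; and the order stands: the lower barrier is the 4-hydroxyphenyl member's in the gas phase and in the conductor-like model of acetonitrile.

How often such an estimate holds was counted on some computed cases of the class; for further cases it may hold less often.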